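Which bonds have to be made and broken in `C[Si](C)(C)C/[N:6]=[C:3](\C)[O:5][C:1](C)=O>>C[Si](C)(C)C[N:6]([C:1](C)=O)[C:3](C)=[O:5]`, and how high is the barrier of this step? The step drawn here, read from left to right, is a Mumm rearrangement.

N6-C1 has to be made and O5-C1 has to be broken. In the same step C3-O5 rises to a double bond and C3-N6 drops to a single bond. The reactant is a single neutral molecule without a ring, an isoimide. C3 carries a methyl group and has two further neighbours: it is double-bonded to N6 and single-bonded to O5. O5 links C3 to C1. C1 is the carbon of an acetyl group: it carries a methyl group and a doubly bonded oxygen that has no label, and O5 is its remaining neighbour. N6 has two neighbours, C3 and a methylene carbon. That methylene carbon joins N6 to a silicon atom bearing three methyl groups, and this whole unit is the trimethylsilylmethyl group. Across the C3-N6 double bond, this group and O5 are drawn on opposite sides, so the methyl group on C3 stands on the same side as the trimethylsilylmethyl group. N6 and C1 are unbonded in the reactant, and the chain that connects them runs through C3 and O5. No bond to silicon changes anywhere in the step. The product, an imide, is an isomer of the reactant and is again neutral and open-chain. New in it are N6-C1 and the double bond C3-O5: N6 now bears the two acetyl carbons C1 and C3 beside the trimethylsilylmethyl group, and O5 is a carbonyl oxygen on C3.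

Electronic energies in the gas phase, barriers from the reactant at its lowest located minimum; both levels on geometries from B3LYP-D3(BJ)/def2-SVP. The barrier of this step: 22.9 kcal/mol at M06-2X/def2-TZVP; 20.3 kcal/mol at ωB97M-V/def2-TZVP; the move, -2.6 kcal/mol. The class's own record, 39 steps computed alike: a median move of -2.5 kcal/mol, eight of ten from -2.9 kcal/mol to -2.1 kcal/mol: this step lies inside that span. Add the class's median to a barrier at M06-2X/def2-TZVP: in eight of ten or more of these steps the sum lay within 0.4 kcal/mol of the barrier at ωB97M-V/def2-TZVP; on a next step of the class allow for as much. Tried on this step: 20.4 kcal/mol expected, 20.3 kcal/mol found at ωB97M-V/def2-TZVP: off by 0.1 kcal/mol, inside the allowance.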